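How far along its path does the saddle point of this step lie, and where does that stand among steps of its kind?

Let us start from the drawing, `CC1(C)C[C@@H:8]2[CH:9]=[N:4][C@H:3]1[N:1]=[N:7]2>>CC1(C)C[CH:8]=[CH:9][N:4]=[CH:3]1.[N:7]#[N:1]`, and from what sits on and next to the reacting atoms. The reactant is `CC1(C)C[C@@H:8]2[CH:9]=[N:4][C@H:3]1[N:1]=[N:7]2`, and its reacting carbons are the two bridgeheads, C3 and C8. Each bears one hydrogen and no substituent of its own beyond the ring atoms. C3 is bonded to N1, to N4 and to a ring carbon that carries two methyl groups and no hydrogen. C8 is bonded to N7, to C9 and to a ring methylene group, and that methylene group is joined in turn to the carbon with the two methyl groups. So the two methyl groups stand on a neighbour of C3, and the methylene group stands between that neighbour and C8. The nitrogens N1 and N7 are joined to each other by a double bond, and N4 and C9 are also joined by a double bond. Three bridges of two atoms each therefore run from C3 to C8: the pair of nitrogens N1 and N7, the pair N4 and C9, and the pair made of the dimethyl carbon and the methylene group. On the right of the arrow stand `CC1(C)C=NC=CC1`, a six-membered ring with one nitrogen in it, and `N#N`, dinitrogen.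

As drawn, from left to right, this step is a retro-Diels-Alder loss of dinitrogen from the bicyclic adduct of an azine and an alkene.

Now the account of the step, bond by bond. Two bonds break: C8-N7 and N1-C3. With both gone, the pair N1 and N7 leaves the ring system, and N7-N1 goes from the double bond of the reactant to the triple bond of dinitrogen. What stays is a ring of six atoms: C3, N4, C9, C8, the methylene carbon and the dimethyl carbon. Within that ring, C8-C9 rises to a double bond and C3-N4 rises to a double bond, while N4-C9 drops to a single bond. The chain C8, C9, N4, C3 thus carries double, single and double bonds in turn. C3 and C8 are drawn with a defined configuration in the reactant; in the product each is a doubly bonded ring carbon that still holds its one hydrogen. The two methyl groups and the methylene group stay where they were, and no bond of theirs breaks as drawn.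

Counted from the minimum at the reactant end of the path, the energies are electronic, at B3LYP-D3(BJ)/def2-SVP in the gas phase; how far a bond has come is measured by the share made of its change in Wiberg bond order from end to end of the path. This step's barrier is 7.5 kcal/mol and its reaction energy -33.1 kcal/mol. The saddle point in numbers: C8-N7 1.87 Å (bond order 0.55) and N1-C3 1.78 Å (bond order 0.60). On the mean the two breaking bonds have come 38% of their way at the saddle point; the 376 steps of its class computed alike show a median of 39%, eight of ten between 36% and 42%: this step lies inside that span. Halved at the median of their reaction energies, -35.3 kcal/mol, these steps show a median of 38% at the saddle points of the more downhill half and of 39% in the other half: within a point of each other: in this class the two halves do not part; this step is of the less downhill half. The 167 classes computed alike, cut in three by their median reaction energies: in the most downhill third (-107.9 kcal/mol to -35.0 kcal/mol) the classes' saddle points lie at a median of 26%, in the middle third at 39%, in the third at the uphill end (-7.8 kcal/mol to +38.4 kcal/mol) at 51%; this step's class, at -35.3 kcal/mol, is of the first third; for related steps textbooks know this direction, the more downhill the earlier the saddle point, as the Hammond postulate. A next step of this step's class has 3 points to allow for around the class's median: eight of ten or more of its steps keep within that.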